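The bonds you have to make and break can be read off `Clc1cc[c:9]([N+:4]#[C-:3])cc1>>Clc1cc[c:9]([C:3]#[N:4])cc1`: C9-C3 forms and C9-N4 breaks. As drawn, from left to right, this step is a rearrangement of an isocyanide to a nitrile.

What do you have on the left? A benzene ring of six carbon atoms, with two substituents on it. One ring carbon bears a chlorine atom, and the ring carbon para to it is C9. Each of the other four ring carbons carries one hydrogen. C9 is the atom to watch, and on the left it bears the isocyano group through nitrogen, through N4. Now look at the formal charges. N4 carries a plus, C3 carries a minus, and a triple bond joins the two. How is C3 bonded? To N4 and to nothing else: it is the terminal atom of the molecule.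

How many atoms take part in the change? Three: C9, C3 and N4. The chlorine atom and the four ring hydrogens stand on the same ring atoms on both sides of the arrow.

And what is new on the right? C9 now bears C3 through the new bond C9-C3, N4 has become the terminal atom, and the formal charges are gone: the ring carries a cyano group, bonded through its carbon. You are looking at the same two atoms on C9, in the opposite order. A carbon-nitrogen triple bond stands in both drawings.

Geometries from B3LYP-D3(BJ)/def2-SVP; on them electronic energies in the gas phase, barriers from the reactant at its lowest located minimum. The barrier of this step: 42.0 kcal/mol at B3LYP-D3(BJ)/def2-SVP; 37.2 kcal/mol at ωB97M-V/def2-TZVP; the move, -4.8 kcal/mol. Of its class 192 steps are computed alike: for them that move has a median of -5.0 kcal/mol, and eight of ten lie between -5.7 kcal/mol and -4.8 kcal/mol: this step lies at the upper edge of that span. A next step of this class computed alike: its barrier at B3LYP-D3(BJ)/def2-SVP plus the class's median, give or take 0.7 kcal/mol, is what to expect at ωB97M-V/def2-TZVP: it held in eight of ten or more of these steps. For this step too the sum came within the allowance: 37.0 kcal/mol, 0.2 kcal/mol from its barrier at ωB97M-V/def2-TZVP.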